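How far along its path does the saddle point of this step lie, and where does that place the step among the other steps of its class?

The reactant `N#CC[CH2:2][c:5]1[n:8][o:4][c:6](=O)[o:1]1` carries a methylene carbon, C2, directly on the ring carbon C5. C2 is the start of the side chain: a second methylene group stands next to it, and the cyano group sits on that second methylene group. The cyano group is therefore attached to none of the atoms that carry a label here. The ring of the reactant has five members, and going round it one meets C5, N8, O4, C6 and O1. N8 and O4 carry no substituent, and O4 links N8 to C6. C6 bears a carbonyl oxygen outside the ring, beside its two ring oxygens O4 and O1. C5 is bound to N8 and O1 and holds the side chain. On the right of the reaction stand two molecules, the isocyanate `N#CC[CH2:2][N:8]=[C:5]=[O:1]` and carbon dioxide `O=[C:6]=[O:4]`.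

The step drawn here, read from left to right, is a loss of carbon dioxide from a dioxazolone to an isocyanate (the Lossen type).

Atom by atom, one bond forms and three break. C2-N8 forms, and the side chain ends up on nitrogen. C2-C5 breaks, and the side chain is gone from the ring carbon that held it. N8-O4 breaks and C6-O1 breaks, and these two cuts open the ring at two places. C6 leaves with O4 and with its carbonyl oxygen, as carbon dioxide. O4-C6 rises to a double bond in that molecule. C5-O1 rises to a double bond in the isocyanate. N8 stays bound to C5, and C5 stays bound to O1, so the bonded atoms of the new end group run C2, N8, C5, O1. The second methylene group and the cyano group appear unchanged in the isocyanate, and none of their bonds changes in this step.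

How far a bond has come means the share that it has made of its change in Wiberg bond order between the path's two ends; energies are electronic, at B3LYP-D3(BJ)/def2-SVP, in the gas phase, counted from the minimum at the reactant end of the path. 38.0 kcal/mol up to the saddle point, -45.8 kcal/mol from end to end of the path. The saddle point has C2-N8 at 2.21 Å (bond order 0.14), C2-C5 at 1.56 Å (bond order 0.82), N8-O4 at 1.91 Å (bond order 0.36) and C6-O1 at 2.29 Å (bond order 0.13). 46%: so far, on the mean, the four forming and breaking bonds have come at the saddle point; over 206 steps of the class, computed alike, the median is 45%, and the middle eight tenths run from 44% to 46%: this step lies at the upper edge of that span, within a point of its end. Cut in two at their median reaction energy, -46.1 kcal/mol, these steps stand so: the more downhill half has its saddle points at a median of 45%, the other half at 45%: within a point of each other: in this class the two halves do not part; this step is of the less downhill half. Three classes computed alike, in the order of their median reaction energies, each with that median and with the median of how far the bonds have come at its saddle points: this step's own class, 206 steps: -46.1 kcal/mol, 45%; 96 steps of the kind a Wolff rearrangement: -23.2 kcal/mol, 40%; 215 steps of the kind a loss of dinitrogen from a 2,5-disubstituted tetrazole to a nitrile imine: +18.9 kcal/mol, 68%. In this step's class the bonds have come within one point of the class's median in eight of ten or more of the steps: so much to allow for on a next step of the class. At the more reliable ωB97M-V/def2-TZVP the median reaction energy for the Wolff rearrangement would be about -33 kcal/mol in place of -23.2 kcal/mol.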